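Student: Which bonds have to be made and broken in `COC(=O)[C:6]1=[C:3](C2CCC2)[O:7][C:1](=[O:8])[C:9]1=[O:5]>>COC(=O)[C:6]([C:3](C1CCC1)=[O:7])=[C:9]=[O:5].[C-:1]#[O+:8]`, and what does each molecule look like on the two sides?

Tutor: Two bonds have to break, O7-C1 and C1-C9, and every other bond that changes joins atoms already bonded in the reactant. The step drawn here, read from left to right, is a loss of carbon monoxide from a furan-2,3-dione to an alpha-oxoketene.

Take the reactant next. It is one molecule built on a five-membered ring of one oxygen and four carbons. In that ring, O7 links C3 and C1, C1 carries O8 as a carbonyl oxygen, and its neighbour C9 carries O5 as a second carbonyl oxygen. C6 and C3 share the ring's carbon-carbon double bond. A methyl ester group sits on C6, and a cyclobutyl group sits on C3, attached through one of its ring carbons.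

The product side holds two molecules. One is an open chain in which C6 bears the methyl ester group and is bonded to both C3 and C9. C3 is now a ketone carbon with the cyclobutyl group on it: O7-C3 rises to a double bond, and C6-C3 drops to a single bond. C9-C6 rises to a double bond. C9 is the central carbon of the ketene unit, between C6 and O5. The other molecule consists of C1 and O8 alone. C1-O8 rises to a triple bond, drawn with a formal negative charge on C1 and a formal positive charge on O8.

The energies are electronic, in the gas phase; one set of geometries, optimised at B3LYP-D3(BJ)/def2-SVP, serves both levels; a reaction energy is the difference between the separate, relaxed molecules of the two sides. The reaction energy of this step is 16.8 kcal/mol at B3LYP/def2-SVP, 19.4 kcal/mol at B3LYP-D3(BJ)/def2-SVP, a shift of +2.6 kcal/mol. Within the class, over 350 counted steps, the same change of level shifts the reaction energy by +3.0 kcal/mol in the median, by +2.6 kcal/mol to +3.2 kcal/mol in eight of ten; this step is among those counted and lies at the lower end of that span. On a further step of the class, the class's rule gives that step's reaction energy at B3LYP-D3(BJ)/def2-SVP as the one at B3LYP/def2-SVP plus 3.0 kcal/mol, usually to within 0.4 kcal/mol, that span's farthest reach from its median; the margin tells how well the one level can stand in for the other in this class, not how accurate either is. Worked on this step, 16.8 kcal/mol plus 3.0 kcal/mol makes 19.8 kcal/mol, against 19.4 kcal/mol at B3LYP-D3(BJ)/def2-SVP; the difference, 0.4 kcal/mol, is inside the margin.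

How often such an estimate holds was counted on some computed cases of the class; for further cases it may hold less often.

For steps of this kind the more reliable ωB97M-V/def2-TZVP puts the reaction energy about 8 kcal/mol lower than B3LYP-D3(BJ)/def2-SVP does, which would make it about +11 kcal/mol for this step.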